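I start with the ring of atoms in which the bonds change. The reaction as drawn is `C/[CH:8]=[CH:4]/[CH2:2][CH2:6]/[CH:3]=[CH:5]/c1ccc(F)cc1>>C[C@@H:8]([CH:4]=[CH2:2])[C@@H:5](c1ccc(F)cc1)[CH:3]=[CH2:6]`. I read the labels along the chain on the left. C8 carries the methyl group and stands double-bonded to C4. C4 is joined to C2. C2 is joined to C6. C6 is joined to C3. C3 stands double-bonded to C5, and C5 carries the fluorophenyl ring. That makes six atoms in a row, from C8 to C5. Both double bonds are drawn trans.

Now the right side. C8 and C5 are bonded to each other. C2 and C6 are apart. So the two ends of the row join and its middle opens, and the ring is C8, C4, C2, C6, C3, C5. C8-C5 forms. C2-C6 breaks. C4-C2 rises to a double bond, and C6-C3 rises to a double bond. C8-C4 drops to a single bond, and C3-C5 drops to a single bond. The methyl group stays on C8. The fluorophenyl ring stays on C5 and is drawn alike on both sides. C2 and C6 each end up as a methylene end of a vinyl group. C8 and C5 are stereocentres on the right side, each drawn with its configuration.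

As drawn, from left to right, this step is a Cope rearrangement.

In the calculation these six atoms form a chair at the transition state. Along the path the bonds change in one stage.

Now I want the energies and the bond orders along the path. The level is B3LYP-D3(BJ)/def2-SVP in the gas phase, the energies are given in electronic energy and a barrier is counted from the minimum at the reactant end of the path, unless something else is named. Bond orders are Wiberg bond orders in the IAO basis. I keep my eyes on two pairs, C8 with C5 and C2 with C6. Once 3% of the stretch of the path in which the bonds change lies behind, the electronic energy at B3LYP-D3(BJ)/def2-SVP in the gas phase has come to 10.6 kcal/mol above the minimum at the reactant end of the path; C8-C5 measures 2.57 Å (bond order 0.05), C2-C6 measures 1.64 Å (0.92).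

Where does the transition state lie? The transition state comes at 52% of the stretch of the path in which the bonds change.

How far have the bond changes come there? Judged by how far the bond changes have come at the transition state, 55% on average (under 40% early, over 60% late), the transition state is central; the per cent of the stretch says where it lies on the way, which is another measure.

How high does the path go? The climb comes out as a 33.8 kcal/mol barrier at B3LYP-D3(BJ)/def2-SVP in the gas phase, in electronic energy, above the minimum at the reactant end of the path. Beside it stands a 39.1 kcal/mol barrier at ωB97M-V/def2-TZVP//B3LYP-D3(BJ)/def2-SVP in the gas phase, in electronic energy, above the minimum at the reactant end of the path.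

I go back to the same pairs, C8 with C5 and C2 with C6. Once 95% of the stretch of the path in which the bonds change lies behind, the electronic energy at B3LYP-D3(BJ)/def2-SVP in the gas phase has come to 18.1 kcal/mol above the minimum at the reactant end of the path; C8-C5 measures 1.66 Å (bond order 0.88), C2-C6 measures 2.66 Å (0.05). The point at 95% of that stretch is not the path's end: its energy stands 10.1 kcal/mol above the minimum at the product end of the path. The step carries an 8.0 kcal/mol reaction energy at B3LYP-D3(BJ)/def2-SVP in the gas phase, in electronic energy, between the minima at the two ends of the path.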